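Bonds to break in `FC(F)[C:3]1=[C:6](Cl)[C@@H:9]2CC[C@H:2]1[C:7]2=[O:4]>>[O+:4]#[C-:7].FC(F)[C:3]1=[CH:2]CC[CH:9]=[C:6]1Cl`: C9-C7 and C2-C7, both at the carbonyl carbon C7.

The step drawn here, read from left to right, is a cheletropic loss of carbon monoxide from a cyclic ketone to a diene.

Reactant first: a bridged bicyclic ketone, `[O:4]=[C:7]1[C@H:9]2CC[C@@H:2]1[C:3](C(F)F)=[C:6]2Cl`. C2 and C9 are the two bridgeheads, each with one hydrogen and each a stereocentre as drawn. Three bridges run between them: C7 alone, carrying the carbonyl oxygen O4; the alkene pair C3 and C6; and two methylene carbons. C3, bonded to C2, carries the difluoromethyl group. C6, bonded to C9, carries the chlorine.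

The product side has two molecules. One is carbon monoxide, `[C-:7]#[O+:4]`, made of C7 and O4 alone, with C7-O4 drawn as a triple bond; in the ketone it is drawn double. The other is `FC(F)[C:3]1=[CH:2]CC[CH:9]=[C:6]1Cl`, a six-membered ring of C2, C3, C6, C9 and the two methylene carbons. No new bond joins atoms that were apart on the left. Inside the ring, C3-C2 rises to a double bond, C9-C6 rises to a double bond, and C6-C3 drops to a single bond. C2 and C9 are now alkene carbons with one hydrogen each, and neither is a stereocentre.

Electronic energies in the gas phase are used throughout; each reaction energy is taken between the separate, relaxed molecules of the two sides; both levels are run on one set of geometries, from B3LYP-D3(BJ)/def2-SVP.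

At B3LYP/def2-SVP this step's reaction energy is 7.2 kcal/mol; at B3LYP-D3(BJ)/def2-SVP it is 11.3 kcal/mol; the shift is +4.1 kcal/mol.

Within the class, over 454 counted steps, the median shift is +3.7 kcal/mol and eight of ten fall between +2.7 kcal/mol and +4.2 kcal/mol; this step is among those counted and lies inside that span.

On a further step of the class, add 3.7 kcal/mol to the value at B3LYP/def2-SVP, and the result estimates that step's reaction energy at B3LYP-D3(BJ)/def2-SVP, usually to within 1.0 kcal/mol (how far that span reaches from its median); it is the shift's spread that the margin measures: how near either level comes to the true value is another matter.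

Worked on this step, 7.2 kcal/mol plus 3.7 kcal/mol makes 10.9 kcal/mol, where B3LYP-D3(BJ)/def2-SVP gives 11.3 kcal/mol, a gap of 0.4 kcal/mol, inside the margin.

How often such an estimate holds was counted on some computed cases of the class; for further cases it may hold less often.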